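`COc1ccccc1[S@@:8](=[O:1])[S:4][CH3:9]`

The ring in which the bonds change has five atoms: H9, O1, S8, S4 and C9. The reaction as drawn is `COc1ccccc1[S@@:8](=[O:1])[S:4][CH3:9]>>COc1ccccc1[S:8][OH:1].[S:4]=[CH2:9]`. The step drawn here, read from left to right, is a syn elimination of a thiosulfinate over five centres, giving a thiocarbonyl compound and a sulfenic acid. In the reactant `COc1ccccc1[S@@:8](=[O:1])[S:4][CH3:9]`, S8 carries three groups: the oxygen O1, drawn with a double bond, the sulfur S4, and an aromatic ring with a methoxy group next to the point of attachment. S4 is joined to S8 and to the methyl carbon C9, and H9 is one of the three hydrogens on C9. Read along the drawn bonds, the chain runs from O1 through S8, S4 and C9 to H9, so a bond between its two ends closes the ring. Three bonds are drawn to form or break: H9-O1 forms, H9-C9 breaks and S4-S8 breaks. C9-S4 rises to a double bond and S8-O1 drops to a single bond. The products are `COc1ccccc1[S:8][OH:1]`, in which the aromatic ring and O1 stay on S8 and the former H9 sits on O1, and `[CH2:9]=[S:4]`, which holds S4, C9 and the two hydrogens that remain on C9.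

What is open is the course of these changes: the height of the climb, the place of the transition state on the path and the order of the bond changes. Unless something else is named, an energy here is an electronic energy at B3LYP-D3(BJ)/def2-SVP in the gas phase, and a barrier is counted from the minimum at the reactant end of the path. The bond orders are of Wiberg's kind, in the IAO basis and the charges are IAO charges.

The atoms to look at are H9, with its partners C9 and O1, and the pair S4 and S8. In the calculation, 23% into the stretch of the path in which the bonds change, the electronic energy at B3LYP-D3(BJ)/def2-SVP in the gas phase stands at 4.5 kcal/mol above the minimum at the reactant end of the path; H9-O1 is 1.79 Å long (bond order 0.09), H9-C9 is 1.12 Å long (0.86), S4-S8 is 2.46 Å long (0.62). How high is the barrier of the step? The calculation finds a barrier in electronic energy above the minimum at the reactant end of the path at B3LYP-D3(BJ)/def2-SVP in the gas phase that comes to 17.6 kcal/mol. Beside it stands a barrier in electronic energy above the minimum at the reactant end of the path at ωB97M-V/def2-TZVP//B3LYP-D3(BJ)/def2-SVP in the gas phase that comes to 28.3 kcal/mol. Where on the path does the transition state lie? In the computed path, the transition state comes at 58% of the stretch of the path in which the bonds change. And how far have the three forming and breaking bonds changed at that point? By the calculation, the three forming and breaking bonds have made 59% of their change in bond order at the transition state, on average: by that measure (under 40% early, over 60% late) it is central; where it lies on the way, in per cent of the stretch, is another measure. Do H9-C9 and H9-O1 change one after the other or in concert? Along the path H9-C9 and H9-O1 change together. And how do H9-O1 and S4-S8 stand at the transition state? H9-O1 and S4-S8 are about equally far along at the transition state.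

H9 and S4 are the atoms to look at again. Next on the path, 74% into the stretch of the path in which the bonds change, the electronic energy at B3LYP-D3(BJ)/def2-SVP in the gas phase stands at 15.3 kcal/mol above the minimum at the reactant end of the path; H9-O1 is 1.03 Å long (bond order 0.70), H9-C9 is 1.71 Å long (0.16), S4-S8 is 2.65 Å long (0.26). The point at 74% of that stretch is not the path's end: its energy stands 2.4 kcal/mol above the minimum at the product end of the path. The step has a 12.9 kcal/mol reaction energy in electronic energy between the minima at the two ends of the path at B3LYP-D3(BJ)/def2-SVP in the gas phase. The def2-SVP basis is too small for the bonds of oxidised sulfur. B3LYP-D3(BJ)/def2-SVP puts this step's reaction energy too low: on the same geometries ωB97M-V/def2-TZVP gives +22.1 kcal/mol.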